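Start with what is drawn. The reactant `[H]/[N:8]=[N:9]/[C:5](N)=[CH2:7]` is a chain of four reacting atoms: a methylene end C7, the carbon C5, then the nitrogens N9 and N8. C5 carries an amino group, and N8 carries a single hydrogen. The product `N[C:5]1=[N:9][NH:8][CH2:7]1` is a four-membered ring made of the same atoms, with the amino group still on C5 and the hydrogen still on N8.

The bookkeeping can be read from the two drawings. C7-N8 forms, and this is the only new bond. C5-C7 drops to a single bond. C5-N9 rises to a double bond. N9-N8 drops to a single bond. At the transition state the reacting atoms form a ring of four atoms.

What would one expect with nothing but the drawings? The forecaster reasoned that the amino group should push electron density toward the methylene end. It thought that this should ease the attack on the terminal nitrogen. Against that, the forecaster judged that the small ring with its nitrogen-nitrogen single bond should be costly and that the open chain would give up its conjugation. It reasoned that the closure should therefore be an energetically unfavourable one, and it expected a high barrier. The forecaster concluded that the transition state would be late and product-like. It also expected the bond formation, the twisting of the ends and the shift of the double bond to go through a single saddle, in one stage.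

Now to the computed path, followed from the reactant end. Two conventions come ahead of the numbers. For what follows, energies are given in electronic energy at B3LYP-D3(BJ)/def2-SVP in the gas phase, unless something else is named, and a barrier is counted from the minimum at the reactant end of the path. Also, by bond order is meant the Wiberg bond order in the IAO basis.

The thing to watch is the gap between the methylene carbon and the terminal nitrogen. In the calculation, at 24% of the stretch of the path in which the bonds change the electronic energy at B3LYP-D3(BJ)/def2-SVP in the gas phase is 23.7 kcal/mol above the minimum at the reactant end of the path, with C7-N8 at 2.27 Å (bond order 0.26).

Next, look at the same contact at the top of the profile. There, at 55% of that stretch the energy is 36.2 kcal/mol, with C7-N8 at 2.05 Å (bond order 0.63). As for the place of the saddle point, the transition state comes at 55% of the stretch of the path in which the bonds change.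

The height of the climb comes out as a 36.2 kcal/mol barrier in electronic energy above the minimum at the reactant end of the path at B3LYP-D3(BJ)/def2-SVP in the gas phase. A single-point check on the same geometries gives a 37.3 kcal/mol barrier in electronic energy above the minimum at the reactant end of the path at ωB97M-V/def2-TZVP//B3LYP-D3(BJ)/def2-SVP in the gas phase.

That leaves the three verdicts. On the height: the blind forecast of 39.0 kcal/mol for the barrier in electronic energy above the minimum at the reactant end of the path at B3LYP-D3(BJ)/def2-SVP in the gas phase lies 2.8 kcal/mol over the calculated value. The blind forecast that the transition state would be late does not hold: judged by how far the bond changes have come, the transition state is central. Regarding the shape of the profile, the forecast that the path would run in one stage holds: the path runs in one stage.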